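What can be trusted before any energy is known? Only the drawing, so start there. The ring `C[c:10]1[n:1][cH:7][cH:3][n:6][n:8]1` has six atoms, three of them nitrogen. A methyl group sits on C10, which stands between N1 and N8. C3 carries a hydrogen and has N6 and C7 as neighbours, and C7 carries a hydrogen as well. In the partner `[CH2:4]=[C:5](C)C`, C5 bears two methyl groups and C4 is a methylene end. The whole step, with every reacting atom labelled, is `C[c:10]1[n:1][cH:7][cH:3][n:6][n:8]1.C[C:5](C)=[CH2:4]>>C[C@:10]12[N:1]=[CH:7][C@H:3]([N:6]=[N:8]1)[CH2:4][C:5]2(C)C`.

The step drawn here, read from left to right, is a Diels-Alder reaction of an azine with an alkene.

Which bonds have to change? Two bonds form, C10-C5 and C3-C4, and a bridge of two carbons then spans the old ring. C5-C4 drops to a single bond. In the ring, N8-N6 and N1-C7 rise to a double bond, while C10-N8, N6-C3, C10-N1 and C7-C3 drop to a single bond. The drawing says that all this happens. It says nothing on the timing or the cost.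

For those, there is first a forecast to examine, made from the structures alone. The forecaster reasoned that the three nitrogens left the ring short of electrons and that the two methyl groups enriched the alkene. It expected C4 to act as the nucleophilic end and C5 to carry any positive character. The forecaster expected C3-C4 to run ahead of C10-C5 because C10-C5 had to join a methyl-bearing ring carbon to a carbon with two methyl groups. The forecaster pictured a single transition state with no intermediate between the partners and the bicyclic product. It reasoned that the ring nitrogens would spread the charge left by the slower bond and that the second bond would close with no second barrier. The forecaster judged that the cost to the ring and the cost at C10-C5 would push the barrier up and that the polar match would pull it down. The forecaster concluded that the transition state would sit midway along the path because both partners had to lose much of their planarity.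

Each of those claims can be tested, but only against a stated reference. What follows is electronic energy at B3LYP-D3(BJ)/def2-SVP in the gas phase wherever nothing else is named, with each barrier counted from the complex of the two partners. By bond order is meant the Wiberg bond order in the IAO basis, by charge the IAO charge.

Where do C10-C5 and C3-C4 stand near the start of the stretch? At 1% of the stretch of the path in which the bonds change the electronic energy at B3LYP-D3(BJ)/def2-SVP in the gas phase is 10.2 kcal/mol above the complex of the two partners, with C10-C5 at 2.78 Å (bond order 0.04), C3-C4 at 2.56 Å (0.06).

Next, where on the path does the transition state lie? The transition state comes at 49% of the stretch of the path in which the bonds change. On that position, the blind forecast that the transition state would be central holds: judged by how far the bond changes have come, the transition state is central.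

How high is that point? Reaching it costs a barrier of 24.6 kcal/mol in electronic energy above the complex of the two partners at B3LYP-D3(BJ)/def2-SVP in the gas phase. Beside it stands a barrier of 27.5 kcal/mol in electronic energy above the complex of the two partners at ωB97M-V/def2-TZVP//B3LYP-D3(BJ)/def2-SVP in the gas phase. As to the height, the blind forecast of 24.0 kcal/mol for the barrier in electronic energy above the complex of the two partners at B3LYP-D3(BJ)/def2-SVP in the gas phase came out 0.6 kcal/mol too low, which counts as a hit.

A sceptic asks next about the two new carbon-carbon bonds: at what point on the path is each in the middle of its change? C3-C4 reaches half of its change at 49% of the stretch of the path in which the bonds change. C10-C5 reaches half of its change at 62% of that stretch. Do these two marks fix a sequence? The blind forecast that C3-C4 would change before C10-C5 along the path has the numbers leaning in its favour: they put C3-C4 ahead, though not by enough on every measure for a firm call.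

And how many stages does the path have? The forecast that the path would run in one stage holds: along the path the bonds change in one stage.

The last thing to inspect is the same pair of carbon contacts near the far end of the stretch. At 98% of the stretch of the path in which the bonds change the electronic energy at B3LYP-D3(BJ)/def2-SVP in the gas phase is 0.6 kcal/mol above the complex of the two partners, with C10-C5 at 1.79 Å (bond order 0.81), C3-C4 at 1.58 Å (0.93). At 98% of that stretch the path is not yet at its end: the energy there lies 5.8 kcal/mol above the minimum at the product end of the path. The calculation gives a -5.2 kcal/mol reaction energy in electronic energy between the minima at the two ends of the path at B3LYP-D3(BJ)/def2-SVP in the gas phase. On the same geometries the more reliable ωB97M-V/def2-TZVP gives this step a reaction energy of -11.2 kcal/mol.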